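Let us start with the bonds, and you can follow them on the labelled reaction `CC(=O)[N-:3][N+:5](C)=[CH2:4].CO[C:6](C)=[CH2:7]>>CO[C@:6]1(C)[N:3](C(C)=O)[N:5](C)[CH2:4][CH2:7]1`. Two new bonds close the ring: C4-C7 forms, and N3-C6 forms. No bond of the drawn structures is lost outright. What else changes? C4-N5, drawn double in `CC(=O)[N-:3][N+:5](C)=[CH2:4]`, drops to a single bond, and C7-C6, drawn double in `CO[C:6](C)=[CH2:7]`, drops to a single bond as well.

Look at who carries what. In the three-atom partner, N3 bears the formal negative charge and the acetyl group, N5 bears the formal positive charge and a methyl group, and C4 is a methylene end. In the alkene, C6 holds both the methoxy group and a methyl group, while C7 is the methylene end. So methylene meets methylene, and the acylated nitrogen meets the carbon with the methoxy group. The product `CO[C@@]1(C)CCN(C)N1C(C)=O` is a five-membered ring with two neighbouring nitrogen atoms in it. The saddle point that was located has the endo shape.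

Where was that saddle point found? Its geometry, and those of the minima on both sides, were optimised at B3LYP-D3(BJ)/def2-SVP in the gas phase; every other level you will hear today is a single point on those structures.

Now two questions for you. How high is the barrier at the geometry's own level? And how does that number differ once you ask another level about the same structures? Before any energy, the convention: what follows is electronic energy at B3LYP-D3(BJ)/def2-SVP in the gas phase wherever nothing else is named, with each barrier counted from the separated molecules.

Take the shifts before the barriers themselves, beginning with the level that keeps the basis set. In the calculation, set against B3LYP-D3(BJ)/def2-SVP, B3LYP/def2-SVP//B3LYP-D3(BJ)/def2-SVP raises the barrier, counted from the separated molecules, by 10.1 kcal/mol, both in electronic energy in the gas phase. What about the level with the triple-zeta basis? Here, set against B3LYP-D3(BJ)/def2-SVP, B3LYP-D3(BJ)/def2-TZVP//B3LYP-D3(BJ)/def2-SVP raises the barrier, counted from the separated molecules, by 4.7 kcal/mol, both in electronic energy in the gas phase. And the one remaining level, which has a different name altogether? For that one, set against B3LYP-D3(BJ)/def2-SVP, M06-2X/def2-TZVP//B3LYP-D3(BJ)/def2-SVP raises the barrier, counted from the separated molecules, by 7.2 kcal/mol, both in electronic energy in the gas phase.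

Now you can hear the barriers themselves, in the same order. The geometry's own level yields a 5.9 kcal/mol barrier in electronic energy above the separated molecules at B3LYP-D3(BJ)/def2-SVP in the gas phase. The next single point returns a 16.0 kcal/mol barrier in electronic energy above the separated molecules at B3LYP/def2-SVP//B3LYP-D3(BJ)/def2-SVP in the gas phase. Then you have a 10.6 kcal/mol barrier in electronic energy above the separated molecules at B3LYP-D3(BJ)/def2-TZVP//B3LYP-D3(BJ)/def2-SVP in the gas phase. To close the row, the calculation finds a 13.1 kcal/mol barrier in electronic energy above the separated molecules at M06-2X/def2-TZVP//B3LYP-D3(BJ)/def2-SVP in the gas phase. Endo and exo go by the alkene's methyl group here, and not by its ether group.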